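I read the drawn reaction: `C[C:1](=[O:5])[N:2](c1ccncc1)[Si:4](C)(C)C>>C/[C:1]([O:5][Si:4](C)(C)C)=[N:2]\c1ccncc1`.

On the left, C1 carries a methyl group and a double bond to O5, and it is joined to N2. N2 carries a pyridine ring, bonded at the ring carbon opposite the ring nitrogen, and it also carries Si4. Si4 holds three methyl groups. On the right, Si4 is bonded to O5, and N2 is double-bonded to C1. The step drawn here, read from left to right, is a 1,3-shift of a silyl group from nitrogen to oxygen.

I list the changes. Si4-O5 forms. Si4-N2 breaks. N2-C1 rises to a double bond. C1-O5 drops to a single bond. That is one bond made, one bond lost and two bonds changing order.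

I work from one set of structures. The saddle point and the minima on both sides were optimised at B3LYP-D3(BJ)/def2-SVP, and every other level is a single point on those structures. Three questions are open. How far does the barrier differ from level to level? How high is it at each level? What does the reaction energy come to at each level?

I fix the convention now: barriers are counted from the reactant at its lowest located minimum; unless something else is named they are given in electronic energy, in the gas phase, at B3LYP-D3(BJ)/def2-SVP.

I take the shifts next, one functional after another and one basis set after another. I begin here: in electronic energy in the gas phase, the change from B3LYP-D3(BJ)/def2-SVP to B3LYP-D3(BJ)/6-31G(d)//B3LYP-D3(BJ)/def2-SVP moves the barrier, counted from the reactant at its lowest located minimum, by 1.0 kcal/mol, which counts as about the same. The next level on my list carries a new name: in electronic energy in the gas phase, the change from B3LYP-D3(BJ)/def2-SVP to M06-2X/6-31G(d)//B3LYP-D3(BJ)/def2-SVP lowers the barrier, counted from the reactant at its lowest located minimum, by 1.1 kcal/mol. I note that and go on: in electronic energy in the gas phase, the change from B3LYP-D3(BJ)/def2-SVP to M06-2X/def2-TZVP//B3LYP-D3(BJ)/def2-SVP moves the barrier, counted from the reactant at its lowest located minimum, by 0.7 kcal/mol, which counts as about the same. Then comes the third name: in electronic energy in the gas phase, the change from B3LYP-D3(BJ)/def2-SVP to ωB97X-D/6-311+G(d,p)//B3LYP-D3(BJ)/def2-SVP raises the barrier, counted from the reactant at its lowest located minimum, by 1.5 kcal/mol. And its other basis set: in electronic energy in the gas phase, the change from B3LYP-D3(BJ)/def2-SVP to ωB97X-D/def2-TZVP//B3LYP-D3(BJ)/def2-SVP moves the barrier, counted from the reactant at its lowest located minimum, by 0.3 kcal/mol, which counts as about the same.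

The shifts are done. The barriers themselves come in the same order of levels. The barrier in electronic energy above the reactant at its lowest located minimum in the gas phase, always with the saddle point and the minima on both sides as optimised at B3LYP-D3(BJ)/def2-SVP, comes to 16.7 kcal/mol at B3LYP-D3(BJ)/def2-SVP, 15.7 kcal/mol at B3LYP-D3(BJ)/6-31G(d), 15.7 kcal/mol at M06-2X/6-31G(d), 16.0 kcal/mol at M06-2X/def2-TZVP, 18.2 kcal/mol at ωB97X-D/6-311+G(d,p) and 16.5 kcal/mol at ωB97X-D/def2-TZVP.

One question is left, the energy between the two sides, and I keep the same order. The step comes with a 0.8 kcal/mol reaction energy in electronic energy between the separate, relaxed molecules of the two sides at B3LYP-D3(BJ)/def2-SVP in the gas phase. Next stands a -0.2 kcal/mol reaction energy in electronic energy between the separate, relaxed molecules of the two sides at B3LYP-D3(BJ)/6-31G(d)//B3LYP-D3(BJ)/def2-SVP in the gas phase. The calculation then has a -0.7 kcal/mol reaction energy in electronic energy between the separate, relaxed molecules of the two sides at M06-2X/6-31G(d)//B3LYP-D3(BJ)/def2-SVP in the gas phase. The following entry brings a -2.0 kcal/mol reaction energy in electronic energy between the separate, relaxed molecules of the two sides at M06-2X/def2-TZVP//B3LYP-D3(BJ)/def2-SVP in the gas phase. After that I write down a 2.3 kcal/mol reaction energy in electronic energy between the separate, relaxed molecules of the two sides at ωB97X-D/6-311+G(d,p)//B3LYP-D3(BJ)/def2-SVP in the gas phase. I close with a -0.1 kcal/mol reaction energy in electronic energy between the separate, relaxed molecules of the two sides at ωB97X-D/def2-TZVP//B3LYP-D3(BJ)/def2-SVP in the gas phase.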